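`C[C:10](C)=[CH:9]F.Clc1ccc([C:5](=[O:8])[O:1][OH:2])cc1`

The question is what replacing fluorine by bromine on C9 does to the barrier of this alkene epoxidation by a peracid, and what differs at the transition state.

In both members C9 carries one hydrogen and the halogen, while C10 next to it carries two methyl groups. The fluoro member is drawn as `C[C:10](C)=[CH:9]F.Clc1ccc([C:5](=[O:8])[O:1][OH:2])cc1>>C[C:10]1(C)[C@H:9](F)[O:2]1.Clc1ccc([C:5]([OH:8])=[O:1])cc1`. The bromo member has bromine in place of that fluorine on C9 and differs in nothing else. C10-O2 and C9-O2 form and close the epoxide ring, O2-H2 and O2-O1 break, and H2-O8 forms. The halogen sits directly on an atom that gains a bond.

The forecaster reasoned that the peracid oxygen sought electron density at the double bond. It reasoned that anything withdrawing density from the alkene would raise the barrier. It judged that the inductive pull would dominate, and that fluorine would pull harder than bromine. The forecaster pictured partial positive charge at C10, and it expected fluorine on C9 to destabilize that centre more than bromine. The forecaster concluded that the bromo member would have the lower barrier, and that the gap would stay moderate.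

Read every energy as electronic energy at ωB97M-V/def2-TZVP on geometries from B3LYP-D3(BJ)/def2-SVP in the gas phase unless the sentence names something else, and every barrier as measured from the separated molecules. The blind forecast that the bromo member would have the lower barrier does not hold: the barrier in electronic energy above the separated molecules at ωB97M-V/def2-TZVP//B3LYP-D3(BJ)/def2-SVP in the gas phase for the fluoro member, 20.1 kcal/mol, is lower than that for the bromo member, 22.5 kcal/mol. On the size of the gap, the blind forecast of 2.0 kcal/mol for the gap by which the bromo member would lie below the other, both barriers taken in electronic energy above the separated molecules at ωB97M-V/def2-TZVP//B3LYP-D3(BJ)/def2-SVP in the gas phase, came out 4.4 kcal/mol too large. Going from bromine to fluorine on C9, the barrier in electronic energy above the separated molecules at ωB97M-V/def2-TZVP//B3LYP-D3(BJ)/def2-SVP in the gas phase of the fluoro member lies 2.4 kcal/mol below that of the bromo member.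

The transition states come next, and the bond to ask about is C9-O2, the one to the carbon bearing the halogen. C9-O2 at the transition state of the fluoro member, 2.08 Å, is shorter than that bond at the transition state of the bromo member, 2.17 Å. The next bond to ask about is C10-O2, at the carbon with the two methyl groups. C10-O2 at the transition state of the bromo member, 2.01 Å, is shorter than that bond at the transition state of the fluoro member, 2.14 Å. How far a bond has come needs a scale. Bond orders are Wiberg bond orders in the IAO basis, at B3LYP-D3(BJ)/def2-SVP. On that scale, the share of its change in bond order that C10-O2 has made at the transition state of the bromo member, 35%, is larger than that at the transition state of the fluoro member, 28%.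

Turning to each member's own bonds, at the transition state of the fluoro member, C9-O2 and C10-O2 are about equally far along. The peracid side of that saddle point has O2-O1 and H2-O8 to compare: at the transition state of the fluoro member, O2-O1 is further along than H2-O8. The bromo member has the same pair to compare: at the transition state of the bromo member, H2-O8 is less advanced than O2-O1. Its bond from O2 to the halogen-bearing carbon stands beside O2-O1: at the transition state of the bromo member, C9-O2 is less advanced than O2-O1. Set side by side, the two members are about the same in the H2-O8 distance, the O2-H2 distance, the O2-O1 distance, the share of its change in bond order that C9-O2 has made, the share of its change in bond order that H2-O8 has made, the share of its change in bond order that O2-H2 has made and the share of its change in bond order that O2-O1 has made, all at the transition state. As for the position on the path, the transition state is early in both members.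

As for where the step ends, the reaction energy in electronic energy between the separate, relaxed molecules of the two sides at ωB97M-V/def2-TZVP//B3LYP-D3(BJ)/def2-SVP in the gas phase for the bromo member, -53.2 kcal/mol, is higher than that for the fluoro member, -58.3 kcal/mol. For a second look at the barriers, the barrier in electronic energy above the separated molecules at B3LYP-D3(BJ)/def2-SVP in the gas phase for the bromo member, 11.4 kcal/mol, is higher than that for the fluoro member, 9.4 kcal/mol.

Does the barrier go with the C9-O2 distance at the transition state?

In this pair the lower barrier in electronic energy above the separated molecules at ωB97M-V/def2-TZVP//B3LYP-D3(BJ)/def2-SVP in the gas phase goes with the shorter C9-O2 distance at the transition state.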